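`C1C[N+:4]([O-:1])=[CH:7]C1.C[C:9](C(F)(F)F)=[CH2:5]>>C[C@:9]1(C(F)(F)F)[C@@H:7]2CCC[N:4]2[O:1][CH2:5]1`

`C1C[N+:4]([O-:1])=[CH:7]C1.C[C:9](CO)=[CH2:5]>>C[C@:9]1(CO)[C@@H:7]2CCC[N:4]2[O:1][CH2:5]1`

One class holds both reactions shown: taken from left to right as drawn, either one is a 1,3-dipolar cycloaddition of a nitrone to an alkene.

The single change between the two structures lies in the alkene: the trifluoromethyl member carries a trifluoromethyl group on C9 where the hydroxymethyl member carries a hydroxymethyl group. On the left-hand side of each reaction stand two separate molecules. One is the same nitrone in both members, a five-membered ring in which N4 bears a positive formal charge, a double bond to C7 and the negatively charged O1. The other is the alkene, with C5 as its methylene end and C9 bearing a methyl group and the changed group. On the right-hand side of each reaction stands one molecule with no formal charges. It has two new bonds, C7-C9 and O1-C5, and they close a five-membered ring of C9, C7, N4, O1 and C5, which shares C7-N4 with the original ring. Gone are the two double bonds: C7-N4 drops to a single bond, and so does C9-C5. The changed group sits on C9 on each side, directly on an atom whose bonds change: an alkene carbon on the left, a ring carbon bonded to C7 and C5 on the right.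

The reaction energies compared are electronic ones, from the single level B3LYP-D3(BJ)/def2-SVP; lower means further towards the negative; at 1.0 kcal/mol or less apart, two reaction energies are too close to call; for both members the reaction energy is taken between the separate, relaxed molecules of the two sides, right-hand side less left-hand side; the structures of reactants and products were optimised once, in the gas phase, and both media use them.

For the reaction energy in the gas phase the calculation returns -26.5 kcal/mol for the trifluoromethyl member and -29.7 kcal/mol for the hydroxymethyl member; the hydroxymethyl member's reaction energy is the lower of the two, by 3.2 kcal/mol.

In a conductor-like polarizable continuum model of toluene the trifluoromethyl member shows a reaction energy of -24.5 kcal/mol, the hydroxymethyl member one of -26.9 kcal/mol: a difference of 2.4 kcal/mol, and the hydroxymethyl member lies lower.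

The difference, the hydroxymethyl member's reaction energy less the trifluoromethyl member's, is itself a reaction energy: that of a formal exchange, the hydroxymethyl member's reaction run forwards and the trifluoromethyl member's run backwards.

From the gas phase to the conductor-like model of toluene, +2.0 kcal/mol is the shift of the trifluoromethyl member's reaction energy and +2.8 kcal/mol that of the hydroxymethyl member's; the difference between the two changes by 0.8 kcal/mol, from -3.2 kcal/mol to -2.4 kcal/mol.

For this class the count runs over 542 pairs, which draw on 654 reactions: the median sizes are 2.2 kcal/mol for the shift of a reaction energy and 0.4 kcal/mol for the change of a difference; in eight pairs out of ten the change stays at 0.8 kcal/mol or less; ranking is possible in the gas phase for 389 pairs: in the conductor-like model of toluene the ranking comes out the same in 359, opposite in none, too close to call in 30; the pairs counted for the class include this pair.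

For a pair of the class that was not counted, take the difference in the conductor-like model of toluene to be its value in the gas phase: within 0.8 kcal/mol of that value eight times out of ten; in 359 of the 389 ranked pairs the lower member stays the same; a difference changes by 0.4 kcal/mol in the median, a reaction energy on its own shifts by 2.2 kcal/mol: at least twice as much; whether the continuum model is right in itself, these counts do not say.

The rule, applied to this pair, misses by 0.8 kcal/mol, within the 0.8 kcal/mol allowed; the ranking is the same both times: the hydroxymethyl member lies lower in the gas phase and in the conductor-like model of toluene.

How often such an estimate holds was counted on some computed cases of the class; for further cases it may hold less often.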